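`Fc1ccccc1[C:1]#[N+:7][S-:8].C[CH:5]=[CH2:2]`

Start with the two drawings. The dipole `Fc1ccccc1[C:1]#[N+:7][S-:8]` is the same in both reactions: C1 bears a fluorinated phenyl ring and is joined to N7, and N7 is joined to S8. The alkene partner has a bare methylene end, C2, and a substituted carbon, C5. In one member C5 bears a methyl group, as in `[CH2:2]=[CH:5]C`; in the other it bears a methoxycarbonyl group, as in `[CH2:2]=[CH:5]C(=O)OC`. Two bonds form: C1-C2 and S8-C5. C2-C5 drops to a single bond, and C1-N7 drops to a double bond. The varied group stands right on C5, an atom that gains a bond.

The forecaster reasoned that a filled orbital centred on sulfur would interact mainly with the empty orbital of the alkene. It reasoned that a methyl group would raise that empty orbital and do nothing for the rate. The forecaster expected the ester group to lower that orbital through conjugation. It also pictured negative charge building on C5 and spreading onto the carbonyl. The forecaster concluded that the methoxycarbonyl member should have the lower barrier. It guessed a gap of the kind it thought usual for swapping a plain alkene for a conjugated one.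

Unless something else is named, an energy here is an electronic energy at ωB97M-V/def2-TZVP on geometries from B3LYP-D3(BJ)/def2-SVP in the gas phase, and a barrier is counted from the separated molecules. The blind forecast that the methoxycarbonyl member would have the lower barrier holds: the barrier in electronic energy above the separated molecules at ωB97M-V/def2-TZVP//B3LYP-D3(BJ)/def2-SVP in the gas phase for the methoxycarbonyl member, 5.4 kcal/mol, is lower than that for the methyl member, 9.6 kcal/mol. In the calculation, the barrier in electronic energy above the separated molecules at ωB97M-V/def2-TZVP//B3LYP-D3(BJ)/def2-SVP in the gas phase of the methoxycarbonyl member lies 4.2 kcal/mol below that of the methyl member. On the size of that gap, the blind forecast of 4.0 kcal/mol for the gap by which the methoxycarbonyl member would lie below the other, both barriers taken in electronic energy above the separated molecules at ωB97M-V/def2-TZVP//B3LYP-D3(BJ)/def2-SVP in the gas phase, came out 0.2 kcal/mol too small, which counts as a hit.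

Where does each member end up? The ring closes through S8, N7, C1, C2 and C5 in both. The reaction energy in electronic energy between the separate, relaxed molecules of the two sides at ωB97M-V/def2-TZVP//B3LYP-D3(BJ)/def2-SVP in the gas phase for the methoxycarbonyl member, -52.1 kcal/mol, is higher than that for the methyl member, -53.3 kcal/mol.

Now the transition states of the two members. The bond orders are of Wiberg's kind, in the IAO basis and the charges are IAO charges, at B3LYP-D3(BJ)/def2-SVP. The transition state is early in both members. The varied group sits on C5, the carbon at which S8-C5 forms, and C1-C2 forms at the methylene end. How far has each of these two bonds come in the two members? The two members are about the same in the share of its change in bond order that C1-C2 has made, the share of its change in bond order that S8-C5 has made and the charge on C1, all at the transition state.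

The charges come next. On C5, the carbon that carries the varied group, the charge on C5 at the transition state of the methoxycarbonyl member, -0.19 e, is more negative than that at the transition state of the methyl member, -0.10 e. On C2, the methylene end, the charge on C2 at the transition state of the methoxycarbonyl member, -0.28 e, is more positive than that at the transition state of the methyl member, -0.32 e. S8 is the atom that comes onto C5, and the charge on S8 at the transition state of the methyl member, 0.03 e, is more negative than that at the transition state of the methoxycarbonyl member, 0.08 e.

Does the charge on S8 go along with the barrier here?

In this pair the lower barrier in electronic energy above the separated molecules at ωB97M-V/def2-TZVP//B3LYP-D3(BJ)/def2-SVP in the gas phase goes with the more positive charge on S8 at the transition state.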